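In `CCOC(=O)C[C@@:4]1([Cl:3])[N:8]=[N:5]1>>CCOC(=O)C[C:4][Cl:3].[N:8]#[N:5]`, C4 carries a chlorine atom, Cl3, and a methylene group, and that methylene group leads on to the ester group with its ethyl end. The same carbon is bonded to both nitrogens, N5 and N8, and these two nitrogens are joined to each other by a double bond. The ring of the reactant has three members.

What has to happen to get from the left side to the right? C4-N8 breaks and C4-N5 breaks. On the right, N8 and N5 stand as a separate molecule with a triple bond between them, and C4 keeps Cl3 and the methylene group as its two neighbours. The ester group and its chain stand unchanged on both sides. As drawn, from left to right, this step is a loss of dinitrogen from a diazirine to a carbene.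

Where do the structures of this step come from? The saddle point and the minima on both sides were optimised at B3LYP-D3(BJ)/def2-SVP. Every other level named here is a single point on those geometries. Barriers are counted from the reactant at its lowest located minimum; unless something else is named they are given in electronic energy, in the gas phase, at B3LYP-D3(BJ)/def2-SVP.

Three other levels stand beside the geometry's own: B3LYP-D3(BJ)/def2-TZVP, M06-2X/6-31G(d) and M06-2X/def2-TZVP. What does going to each of them do to the barrier of this step, and in which direction? Start with the level whose name differs from the geometry's own in the basis set alone. Set against B3LYP-D3(BJ)/def2-SVP, B3LYP-D3(BJ)/def2-TZVP//B3LYP-D3(BJ)/def2-SVP lowers the barrier, counted from the reactant at its lowest located minimum, by 4.5 kcal/mol, both in electronic energy in the gas phase. The next level carries a different functional name and a different basis set name. Set against B3LYP-D3(BJ)/def2-SVP, M06-2X/6-31G(d)//B3LYP-D3(BJ)/def2-SVP raises the barrier, counted from the reactant at its lowest located minimum, by 6.5 kcal/mol, both in electronic energy in the gas phase. The remaining level keeps that second functional name and takes the basis set of the opening comparison. Set against B3LYP-D3(BJ)/def2-SVP, M06-2X/def2-TZVP//B3LYP-D3(BJ)/def2-SVP raises the barrier, counted from the reactant at its lowest located minimum, by 3.1 kcal/mol, both in electronic energy in the gas phase.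

The question now turns from the shifts to the barriers themselves: how high does the step stand at each level, with the geometry's own level included? Keeping the structures of the saddle point and of the minima on both sides as B3LYP-D3(BJ)/def2-SVP gave them, the barrier in electronic energy above the reactant at its lowest located minimum in the gas phase is 34.4 kcal/mol at B3LYP-D3(BJ)/def2-SVP, 29.9 kcal/mol at B3LYP-D3(BJ)/def2-TZVP, 40.9 kcal/mol at M06-2X/6-31G(d) and 37.5 kcal/mol at M06-2X/def2-TZVP.

The two ends of the step remain. What energy lies between the left side of the drawing and the right side at each of these levels? The calculation puts the step at a reaction energy in electronic energy between the separate, relaxed molecules of the two sides at B3LYP-D3(BJ)/def2-SVP in the gas phase that comes to 15.1 kcal/mol. Beside it stands a reaction energy in electronic energy between the separate, relaxed molecules of the two sides at B3LYP-D3(BJ)/def2-TZVP//B3LYP-D3(BJ)/def2-SVP in the gas phase that comes to 6.6 kcal/mol. Next comes a reaction energy in electronic energy between the separate, relaxed molecules of the two sides at M06-2X/6-31G(d)//B3LYP-D3(BJ)/def2-SVP in the gas phase that comes to 19.5 kcal/mol, and then a reaction energy in electronic energy between the separate, relaxed molecules of the two sides at M06-2X/def2-TZVP//B3LYP-D3(BJ)/def2-SVP in the gas phase that comes to 11.2 kcal/mol.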